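A: Here is the step as drawn: `Cc1cccc(-[n:8]2[n:3][c:5](C)[o:1][c:4]2=O)c1>>Cc1cccc([N-:8][N+:3]#[C:5]C)c1.O=[C:4]=[O:1]`. Two bonds have to break, C5-O1 and N8-C4, and no bond has to form.

B: Walk me round the ring first. What is joined to what?

A: The reactant has a five-membered ring. Going round it, N8 is joined to N3, N3 to C5, C5 to O1, O1 to C4 and C4 back to N8. N8 carries the benzene ring with its methyl group, C5 carries a methyl group of its own, and C4 carries the carbonyl oxygen.

B: Where do these atoms end up once both bonds are gone?

A: C4 leaves with O1 and the carbonyl oxygen as carbon dioxide, so C4-O1 rises to a double bond. The other product is a chain running from N8 through N3 to C5. As drawn, C5-N3 rises to a triple bond, N3 bears a formal positive charge and N8 a formal negative one.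

A: As drawn, from left to right, this step is a loss of carbon dioxide from a 1,3,4-oxadiazol-2(3H)-one to a nitrile imine.

B: Which level found these structures?

A: The saddle point and the minima on both sides were optimised at B3LYP-D3(BJ)/def2-SVP. Every other level here is a single point on those geometries. Unless something else is named, an energy here is an electronic energy at B3LYP-D3(BJ)/def2-SVP in the gas phase, and a barrier is counted from the reactant at its lowest located minimum.

B: Then the questions are open. What does going to each of the other levels do to the barrier? How high is the barrier at each one? And what separates the two sides of the reaction?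

A: Take the shifts one level at a time. Set against B3LYP-D3(BJ)/def2-SVP, M06-2X/6-311+G(d,p)//B3LYP-D3(BJ)/def2-SVP raises the barrier, counted from the reactant at its lowest located minimum, by 3.9 kcal/mol, both in electronic energy in the gas phase.

B: Which level is next?

A: Set against B3LYP-D3(BJ)/def2-SVP, PBE0-D3(BJ)/def2-TZVP//B3LYP-D3(BJ)/def2-SVP raises the barrier, counted from the reactant at its lowest located minimum, by 4.9 kcal/mol, both in electronic energy in the gas phase.

B: And the third?

A: Set against B3LYP-D3(BJ)/def2-SVP, ωB97M-V/def2-TZVP//B3LYP-D3(BJ)/def2-SVP raises the barrier, counted from the reactant at its lowest located minimum, by 5.6 kcal/mol, both in electronic energy in the gas phase.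

B: Those are differences. What are the barriers themselves, taken in the same order?

A: Keeping the structures of the saddle point and of the minima on both sides as B3LYP-D3(BJ)/def2-SVP gave them, the barrier in electronic energy above the reactant at its lowest located minimum in the gas phase is 54.3 kcal/mol at B3LYP-D3(BJ)/def2-SVP, 58.2 kcal/mol at M06-2X/6-311+G(d,p), 59.2 kcal/mol at PBE0-D3(BJ)/def2-TZVP and 59.9 kcal/mol at ωB97M-V/def2-TZVP.

B: The right-hand side of the drawing has two separate molecules. What energy lies between the two sides, level by level?

A: The calculation finds a reaction energy of 45.0 kcal/mol in electronic energy between the separate, relaxed molecules of the two sides at B3LYP-D3(BJ)/def2-SVP in the gas phase. Next comes a reaction energy of 47.2 kcal/mol in electronic energy between the separate, relaxed molecules of the two sides at M06-2X/6-311+G(d,p)//B3LYP-D3(BJ)/def2-SVP in the gas phase. Then stands a reaction energy of 47.6 kcal/mol in electronic energy between the separate, relaxed molecules of the two sides at PBE0-D3(BJ)/def2-TZVP//B3LYP-D3(BJ)/def2-SVP in the gas phase. The series closes with a reaction energy of 49.6 kcal/mol in electronic energy between the separate, relaxed molecules of the two sides at ωB97M-V/def2-TZVP//B3LYP-D3(BJ)/def2-SVP in the gas phase.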